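The forecaster's first thought on seeing the step `C[C:8]([O:5][CH2:6][C:4](c1ccc(C(F)(F)F)cc1)=[CH2:3])=[S:9]>>C[C:8](=[O:5])[S:9][CH2:3][C:4](c1ccc(C(F)(F)F)cc1)=[CH2:6]` went to the balance of bonds across the arrow. It reasoned that a weak carbon-sulfur double bond would give way to a strong carbon-oxygen double bond. It concluded that the step would be exothermic.

The drawing shows what has to change. In the reactant, C8 carries a methyl group, a double bond to S9 and a single bond to O5. O5 is joined to the methylene carbon C6, and C6 is joined to C4. C4 bears the aryl ring with its trifluoromethyl group and is double-bonded to the terminal methylene carbon C3. Counting along S9, C8, O5, C6, C4 and C3 gives a chain of six atoms, and its two end atoms, S9 and C3, are the pair that become bonded. S9-C3 forms and O5-C6 breaks. In the drawn product, C8-O5 rises to a double bond, S9-C8 drops to a single bond, C6-C4 rises to a double bond and C4-C3 drops to a single bond. The step drawn here, read from left to right, is a concerted [3,3] rearrangement of an O-allylic thiono compound to the S-allylic thiolo compound.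

The forecaster expected an early transition state for an exothermic step. The carbon-oxygen bond should be only moderately stretched at that point. The forecaster reasoned that the carbon-sulfur bond would still be long because large, polarizable sulfur could begin bonding at considerable distance. The forecaster judged that the trifluoromethyl group would withdraw electron density and raise the barrier by a small amount. It thought that the soft sulfur would keep this effect modest. The forecaster inferred a single value for the barrier and a length for each of the two bonds.

What follows is electronic energy at ωB97M-V/def2-TZVP on geometries from B3LYP-D3(BJ)/def2-SVP in the gas phase wherever nothing else is named, with each barrier counted from the minimum at the reactant end of the path. For the step as a whole, the calculation gives a reaction energy in electronic energy between the minima at the two ends of the path at ωB97M-V/def2-TZVP//B3LYP-D3(BJ)/def2-SVP in the gas phase that comes to -13.7 kcal/mol. The question of the barrier opens with the surrounding medium. Going from the gas phase to a conductor-like polarizable continuum model of toluene at B3LYP-D3(BJ)/def2-SVP, in electronic energy, lowers the barrier, counted from the reactant at its lowest located minimum, by 1.2 kcal/mol. Going from the gas phase to a conductor-like polarizable continuum model of acetonitrile at B3LYP-D3(BJ)/def2-SVP, in electronic energy, lowers the barrier, counted from the reactant at its lowest located minimum, by 2.4 kcal/mol. For the height itself, with the saddle point and the minima on both sides kept as optimised at B3LYP-D3(BJ)/def2-SVP, the barrier in electronic energy above the minimum at the reactant end of the path in the gas phase comes to 29.0 kcal/mol at B3LYP-D3(BJ)/def2-SVP, 30.1 kcal/mol at B3LYP/6-31G(d), 34.6 kcal/mol at M06-2X/6-31G(d), 32.2 kcal/mol at ωB97X-D/6-311+G(d,p) and 32.6 kcal/mol at ωB97M-V/def2-TZVP. The blind forecast of 26.0 kcal/mol for the barrier in electronic energy above the minimum at the reactant end of the path at ωB97M-V/def2-TZVP//B3LYP-D3(BJ)/def2-SVP in the gas phase was 6.6 kcal/mol too low.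

The geometry of the saddle point is the next question. There the reacting atoms form a ring of six atoms, arranged as a chair. The breaking bond runs from O5-C6 at 1.44 Å at the reactant end of the path to O5-C6 at 1.88 Å at the transition state. The forecast of 1.98 Å for O5-C6 was 0.10 Å too long, which counts as a hit. For the new bond, the path closes on S9-C3 at 1.84 Å at the product end of the path, and the saddle point has S9-C3 at 2.57 Å at the transition state. The forecast of 2.55 Å for S9-C3 was 0.02 Å too short, which counts as a hit.

The electrons of the ring come next. By bond order is meant the Wiberg bond order in the IAO basis, by charge the IAO charge, at B3LYP-D3(BJ)/def2-SVP. Oxygen carries a charge of -0.30 e on O5 at the reactant end of the path and then a charge of -0.40 e on O5 at the transition state. Sulfur shows a charge of -0.17 e on S9 at the reactant end of the path and then a charge of -0.14 e on S9 at the transition state. The two bonds of the drawn exchange show an S9-C3 bond order of 0.31 and an O5-C6 bond order of 0.44. At C8, the saddle point shows a C8-O5 bond order of 1.41 beside an S9-C8 bond order of 1.43. Along the allyl unit, it shows a C6-C4 bond order of 1.31 beside a C4-C3 bond order of 1.52. S9-C3 has made 31% of its change in bond order, and O5-C6 has made 50% of its change in bond order. The two forming and breaking bonds have made 41% of their change in bond order on average. Along the path the bonds change in one stage. The remaining question is the position of the saddle point along the path. The blind forecast that the transition state would be early does not hold: the saddle point is central.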